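Which bonds have to be made and broken in `[CH:4]#[N+:3][NH-:2].CNC(=O)[CH:1]=[CH2:6]>>CNC(=O)[C@@H:1]1[NH:2][N:3]=[CH:4][CH2:6]1`, and what barrier does this step carry? The bonds to be made are C4-C6 and N2-C1; the bonds that stay in place with a reduced order are C4-N3, which drops to a double bond, and C6-C1, which drops to a single bond. The step drawn here, read from left to right, is a 1,3-dipolar cycloaddition of a nitrile imine to an alkene. The nitrile imine `[CH:4]#[N+:3][NH-:2]` is a chain of three heavy atoms. C4 carries one hydrogen and is triply bonded to N3; N3 carries the formal positive charge and bears no hydrogen; N2, joined to N3 by a single bond as drawn, carries one hydrogen and the formal negative charge. The alkene `[CH2:6]=[CH:1]C(=O)NC` has two carbons at its double bond. C6 is the methylene end, with two hydrogens and no other substituent. C1 carries one hydrogen and the carbonyl carbon of a secondary amide, whose nitrogen bears a methyl group and one hydrogen. The amide group is drawn alike on both sides of the reaction. So C4, the carbon end of the nitrile imine, meets C6, the methylene end of the alkene, and N2, the nitrogen end, meets C1, the carbon that bears the amide. The product `CNC(=O)[C@H:1]1[CH2:6][CH:4]=[N:3][NH:2]1` has a new ring of five atoms, closed by C4-C6 and N2-C1, with its double bond between N3 and C4. C1 now bears N2, the amide group and one hydrogen, and it is drawn as a stereocentre. N2 keeps its hydrogen, and the formal charges of the nitrile imine are gone. Both barriers are electronic energies in the gas phase, counted from the separated molecules, on geometries from B3LYP-D3(BJ)/def2-SVP. At M06-2X/def2-TZVP this step's barrier is 7.0 kcal/mol, at ωB97M-V/def2-TZVP 6.0 kcal/mol: a move by -1.0 kcal/mol. Its class, 173 steps computed alike, has a median of -1.2 kcal/mol for that change, with eight of ten from -1.7 kcal/mol to -0.7 kcal/mol: this step lies inside that span. Add the class's median to a barrier at M06-2X/def2-TZVP: in eight of ten or more of these steps the sum lay within 0.5 kcal/mol of the barrier at ωB97M-V/def2-TZVP; on a next step of the class allow for as much. For this step too the sum came within the allowance: 5.8 kcal/mol, 0.2 kcal/mol from its barrier at ωB97M-V/def2-TZVP; taken as it is, the barrier at M06-2X/def2-TZVP misses that at ωB97M-V/def2-TZVP by 1.0 kcal/mol; this step is one of the 173 steps counted.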